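If the 2-chlorophenyl group on the aldehyde is swapped for an acetoxymethyl group, what happens to the barrier of this ring closure?

Start with the drawing: `CS(=O)(=O)[C:1]([CH:7]=[CH2:6])=[CH2:3].Clc1ccccc1[CH:9]=[O:8]>>CS(=O)(=O)[C:1]1=[CH:7][CH2:6][C@@H:9](c2ccccc2Cl)[O:8][CH2:3]1`. The diene is `[CH2:6]=[CH:7][C:1](=[CH2:3])S(C)(=O)=O`. Its methylsulfonyl group sits on C1, and C1 is bonded to C3 and to C7. C3 and C6 are the two methylene ends of the diene, which makes the sulfonyl group a neighbour of the reacting atom C3. In the aldehyde, the 2-chlorophenyl group sits directly on C9, the carbonyl carbon. The second aldehyde is `CC(=O)OC[CH:9]=[O:8]`, and there the acetoxymethyl group stands on C9. The one change therefore lies on an atom that gains a bond. Two bonds form, C6-C9 and C3-O8, and they close a ring of six atoms. In the drawn product, C7-C1 rises to a double bond, while C6-C7, C1-C3 and C9-O8 drop to single bonds.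

What might one foresee from these structures? The forecaster expected the aryl aldehyde to give up part of its conjugation as C9 turned tetrahedral. The forecaster thought that the ortho chlorine would also hinder the approach near the forming bonds. The forecaster reasoned that the alpha oxygen of the acetoxymethyl aldehyde would make C9 more electrophilic. It reasoned that this aldehyde would have no conjugation to lose. The forecaster concluded that the acetoxymethyl member would have the lower barrier, and it named a definite gap.

The setting, unless another is named: electronic energy, ωB97M-V/def2-TZVP//B3LYP-D3(BJ)/def2-SVP, the gas phase, with a barrier measured from the separated molecules. As for the direction of the effect, the blind forecast that the acetoxymethyl member would have the lower barrier does not hold: the barrier in electronic energy above the separated molecules at ωB97M-V/def2-TZVP//B3LYP-D3(BJ)/def2-SVP in the gas phase for the 2-chlorophenyl member, 17.8 kcal/mol, is lower than that for the acetoxymethyl member, 19.8 kcal/mol. The blind forecast of 2.0 kcal/mol for the gap by which the acetoxymethyl member would lie below the other, both barriers taken in electronic energy above the separated molecules at ωB97M-V/def2-TZVP//B3LYP-D3(BJ)/def2-SVP in the gas phase, came out 4.0 kcal/mol too large. Going from one aldehyde to the other, the barrier in electronic energy above the separated molecules at ωB97M-V/def2-TZVP//B3LYP-D3(BJ)/def2-SVP in the gas phase of the acetoxymethyl member lies 2.0 kcal/mol above that of the 2-chlorophenyl member.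

Now look inside each transition state. By bond order is meant the Wiberg bond order in the IAO basis, at B3LYP-D3(BJ)/def2-SVP. C9 carries the group that was changed, and the bond to ask about is C6-C9. The two members are about the same in the mean share of their change in bond order that the two forming bonds have made and the share of its change in bond order that C6-C9 has made, all at the transition state. Then comes the bond on the carbonyl oxygen. The share of its change in bond order that C3-O8 has made at the transition state of the acetoxymethyl member, 42%, is smaller than that at the transition state of the 2-chlorophenyl member, 51%. At the transition state of the acetoxymethyl member, C3-O8 and C6-C9 are about equally far along.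

How evenly do the two new bonds grow in each member? The synchronicity at the transition state of the acetoxymethyl member, 1.00, is larger than that at the transition state of the 2-chlorophenyl member, 0.86. And where on the path does the saddle point stand? The transition state is central in both members.

Where does the step end? The reaction energy in electronic energy between the separate, relaxed molecules of the two sides at ωB97M-V/def2-TZVP//B3LYP-D3(BJ)/def2-SVP in the gas phase for the 2-chlorophenyl member, -29.5 kcal/mol, and that for the acetoxymethyl member, -30.4 kcal/mol, are about the same.

Last comes the geometry's own level, where the barrier in electronic energy above the separated molecules at B3LYP-D3(BJ)/def2-SVP in the gas phase for the 2-chlorophenyl member, 10.8 kcal/mol, is lower than that for the acetoxymethyl member, 13.6 kcal/mol.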